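The groups next to the metal come first, and this step holds them: `Cc1onc(-c2ccccc2)c1C(=O)N(C)c1cc[c:4]([I:2])cc1.[Cu:1]<-1([N:3]2C(CCC2)=O)<-[n]2c(-c3[n]1cccc3)cccc2>>[Cu:1]<-1([N:3]2C(CCC2)=O)([c:4]2ccc(N(C(c3c(-c4ccccc4)noc3C)=O)C)cc2)(<-[n]2ccccc2-c2cccc[n]21)[I:2]`. In the starting complex Cu1 holds bipyridine and a deprotonated pyrrolidinone. An arrow in the drawing is a bond whose two electrons come from the ligand. Both ring nitrogens of the bipyridine lend electrons in this way, while N3, the ring nitrogen beside the carbonyl group of the pyrrolidinone, holds Cu1 by an ordinary bond. Energies and coordinates are those of a neural network potential, OrbMol v2. The other partner is an aryl iodide: C4 of a benzene ring carries I2, and the same ring carries the nitrogen of an amide whose carbonyl group sits on an isoxazole ring with methyl and phenyl groups. The change drawn is an oxidative addition of an aryl halide to a neutral copper complex. As drawn, Cu1-C4 and Cu1-I2 form, and C4-I2 breaks. The bipyridine, the pyrrolidinone and the amide part keep their bonds throughout.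

The drawing leaves several matters open. How do the partners stand before anything happens, and does the iodide already touch the metal? At the start the two drawn molecules lie together as one complex. At the start the aryl halide lies beside the complex and is not bound to Cu1, so the barrier holds its whole approach. What spin do the electrons take? All three points were computed with paired spins, as a singlet. What of the steps around this one? Only this step of the cycle was calculated.

How far does C4-I2 stretch before it gives way, and how do the new bonds settle? C4-I2 moves from 2.09 Å at the outset to 2.41 Å at the top and to 3.06 Å at the finish. Cu1-C4 is 2.06 Å at the top and 1.91 Å at the finish. At the top Cu1-I2 is 2.55 Å, at the finish 2.49 Å. What shape does the metal take as carbon and iodine arrive on it? At the top the angle C4-Cu1-I2 is 62°, at the finish 87°. At the top the angle N3-Cu1-C4 is 93°, at the finish 85°. Cu1-N3 goes from 1.98 Å at the top to 1.90 Å at the finish.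

How much does the climb cost, and where does it end? OrbMol v2 aims to copy ωB97M-V/def2-TZVPD; a small network taught at that level on like steps corrected its electronic energies. The electronic energies hold no zero-point energy. The zero is the starting form, in gas-phase electronic energy. The climb comes to a 24.6 kcal/mol barrier. The start is one located arrangement of the partners, in one conformer, which need not be the lowest. The step ends 19.5 kcal/mol above its start. The finish faces a barrier that comes to 5.1 kcal/mol for the way back. Copper holds one nitrogen of the chelating ligand only loosely at the end of this step.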